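`COC(=O)C[C:4]#[N+:3][S-:6].CNC(=O)[CH:8]=[CH2:1]`

Both reactions start from `COC(=O)C[C:4]#[N+:3][S-:6]`. Its chain ends in S6, which is joined through N3 to C4, and C4 carries a methylene that bears the ester group. The other partner is a terminal alkene with an unsubstituted end, C1, and a substituted end, C8. In `[CH2:1]=[CH:8]C(=O)NC` the group on C8 is methylcarbamoyl, in `[CH2:1]=[CH:8]C` it is methyl, and the two partners differ in that group alone. As drawn, C4-C1 forms, S6-C8 forms, C4-N3 drops to a double bond, and C1-C8 drops to a single bond. The varied group sits directly on C8, an atom that gains a bond.

What should that group do to the barrier? The forecaster reasoned that reactivity would be governed by the occupied orbital of the sulfur-ended partner meeting the empty orbital of the alkene. In the forecaster's view a methyl group would raise that empty orbital. The forecaster argued that the conjugated amide carbonyl would lower it considerably. It expected the amide to polarise the double bond and, probably mistakenly, to make C1 a good match for C4: an electrophilic C1 better matches the nucleophilic end, which in a nitrile sulfide is the sulfur. The forecaster concluded that the methylcarbamoyl member would have the lower barrier, and it guessed the size of the gap as well.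

Energies are given in electronic energy at ωB97M-V/def2-TZVP//B3LYP-D3(BJ)/def2-SVP in the gas phase, unless something else is named, and a barrier is counted from the separated molecules. On the order of the two members: the blind forecast that the methylcarbamoyl member would have the lower barrier holds: the barrier in electronic energy above the separated molecules at ωB97M-V/def2-TZVP//B3LYP-D3(BJ)/def2-SVP in the gas phase for the methyl member, 9.2 kcal/mol, is higher than that for the methylcarbamoyl member, 4.1 kcal/mol. The blind forecast of 4.0 kcal/mol for the gap by which the methylcarbamoyl member would lie below the other, both barriers taken in electronic energy above the separated molecules at ωB97M-V/def2-TZVP//B3LYP-D3(BJ)/def2-SVP in the gas phase, came out 1.1 kcal/mol too small, which counts as a hit. Read from one member to the other, the barrier in electronic energy above the separated molecules at ωB97M-V/def2-TZVP//B3LYP-D3(BJ)/def2-SVP in the gas phase of the methylcarbamoyl member lies 5.1 kcal/mol below that of the methyl member.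

What do the two transition states look like? The group stands on C8, the carbon that S6 bonds to. The next thing to ask about is S6-C8, then C4-C1. The optimised structures have C4-C1 at 2.18 Å and S6-C8 at 2.84 Å at the transition state of the methylcarbamoyl member, and C4-C1 at 2.22 Å and S6-C8 at 2.86 Å at the transition state of the methyl member.

How far has each bond come? The bond orders are of Wiberg's kind, in the IAO basis, at B3LYP-D3(BJ)/def2-SVP. The two members are about the same in the S6-C8 distance, the share of its change in bond order that C4-C1 has made and the share of its change in bond order that S6-C8 has made, all at the transition state. For the remaining distance, C4-C1 at the transition state of the methylcarbamoyl member, 2.18 Å, is shorter than that bond at the transition state of the methyl member, 2.22 Å.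

Where on the path do these saddle points stand? The transition state is early in both members.

Where does the step end? The products are the rings closed through S6-C8 and C4-C1, drawn as `CNC(=O)[C@@H]1CC(CC(=O)OC)=NS1` and `COC(=O)CC1=NS[C@H](C)C1`. In the calculation, the reaction energy in electronic energy between the separate, relaxed molecules of the two sides at ωB97M-V/def2-TZVP//B3LYP-D3(BJ)/def2-SVP in the gas phase for the methylcarbamoyl member, -57.7 kcal/mol, is lower than that for the methyl member, -55.9 kcal/mol.

And with the energies taken at the level of the optimised structures? Here the barrier in electronic energy above the separated molecules at B3LYP-D3(BJ)/def2-SVP in the gas phase for the methyl member, 4.7 kcal/mol, is higher than that for the methylcarbamoyl member, -2.6 kcal/mol.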